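`C[C:7](=O)[CH2:5]/[C:9](N)=[CH:1]\O`

C7 carries a methyl group and a carbonyl oxygen, and it is joined to the methylene carbon C5. C5 is joined in turn to C9, which bears an amino group and a double bond to C1. C1 bears a hydroxyl group. The reaction as drawn is `C[C:7](=O)[CH2:5]/[C:9](N)=[CH:1]\O>>C[C:7](=O)[C@@H:1](O)[C:9](N)=[CH2:5]`. In the product C1 holds both the hydroxyl group and C7, C9 still bears the amino group, and C5 is a methylene end. Which bonds must change? C7-C1 forms and C5-C7 breaks. C5-C9 rises to a double bond and C9-C1 drops to a single bond. The reacting atoms form a ring of four atoms at the transition state.

What would one expect from the structures alone? The forecaster pictured a tight arrangement with C7 partly detached from C5 and partly attached to C1. It reasoned that the amino group and the hydroxyl group should help the three-carbon fragment hold positive charge. The forecaster reasoned that the acetyl carbon could take up the complementary negative charge. The forecaster expected the shift to stay costly all the same. It expected C5-C7 to change before C7-C1, since the bond to C5 should be the weaker one. The forecaster expected roughly balanced energetics, and it expected a transition state near the middle of the path. It expected a single smooth stage with no intermediate.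

Now to the calculation. What follows is electronic energy at B3LYP-D3(BJ)/def2-SVP in the gas phase wherever nothing else is named, with each barrier counted from the minimum at the reactant end of the path. Bond orders are Wiberg bond orders in the IAO basis and charges are IAO charges.

How much of C5-C7 survives on the climb, and how much of C7-C1 exists? 25% into the stretch of the path in which the bonds change, the electronic energy at B3LYP-D3(BJ)/def2-SVP in the gas phase stands at 40.7 kcal/mol above the minimum at the reactant end of the path; C7-C1 is 2.32 Å long (bond order 0.16), C5-C7 is 1.79 Å long (0.74).

Where does the saddle point lie? The transition state lies at 47% of the stretch of the path in which the bonds change. The blind forecast that the transition state would be central holds: judged by how far the bond changes have come, the transition state is central.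

How high is that saddle? The calculation gives a 53.7 kcal/mol barrier in electronic energy above the minimum at the reactant end of the path at B3LYP-D3(BJ)/def2-SVP in the gas phase. Beside it stands a 56.7 kcal/mol barrier in electronic energy above the minimum at the reactant end of the path at ωB97M-V/def2-TZVP//B3LYP-D3(BJ)/def2-SVP in the gas phase. On the height, the blind forecast of 40.0 kcal/mol for the barrier in electronic energy above the minimum at the reactant end of the path at B3LYP-D3(BJ)/def2-SVP in the gas phase came out 13.7 kcal/mol too low.

In the calculation, C5-C7 is half changed at 43% of the stretch of the path in which the bonds change, and C7-C1 is half changed at 52% of that stretch. The blind forecast that C5-C7 would change before C7-C1 along the path has the numbers leaning for it: they put C5-C7 ahead, though not by enough on every measure for a firm call.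

How many stages are there? The forecast that the path would run in one stage holds: the path has a single stage.

What is left of C5-C7 past the saddle, and has C7-C1 closed? 99% into the stretch of the path in which the bonds change, the electronic energy at B3LYP-D3(BJ)/def2-SVP in the gas phase stands at 17.5 kcal/mol above the minimum at the reactant end of the path; C7-C1 is 1.59 Å long (bond order 0.87), C5-C7 is 2.62 Å long (0.05). The point at 99% of that stretch is not the path's end: its energy stands 19.5 kcal/mol above the minimum at the product end of the path. The step has a reaction energy in electronic energy between the minima at the two ends of the path at B3LYP-D3(BJ)/def2-SVP in the gas phase that comes to -2.0 kcal/mol.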